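A: Take `C1O[C@H:7]1[CH2:5][O:8][CH3:4]`. C7 is a carbon of the three-membered ether ring and carries H7. Its neighbour outside that ring is the methylene C5, and C5 is bonded to the ether oxygen O8. On the other side of O8 sits the methyl carbon C4, and H4 is one of its hydrogens.

B: So the chain runs H7, C7, C5, O8, C4, H4. Where does it come apart?

A: The products are `[CH2:4]=[O:8]`, `[CH2:5]=[C:7]1CO1` and `[H][H]`. C7-H7 breaks, C4-H4 breaks and O8-C5 breaks. H4-H7 forms. C5-C7 rises to a double bond, and C4-O8 rises to a double bond. The small ether ring stays as drawn.

B: Three bonds break and one forms, all in the same step. What shape does the saddle point have?

A: At the saddle point the reacting atoms form a ring of six atoms, the six you just named. The geometry of the saddle point, and those of the minima on both sides, come from B3LYP-D3(BJ)/def2-SVP in the gas phase.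

B: Then my questions are these. How high is the barrier at the level of the geometries? What do the other levels give as single points on those same structures? And what does the fragmentation cost from end to end?

A: The convention comes before any energy: what follows is electronic energy at B3LYP-D3(BJ)/def2-SVP in the gas phase wherever nothing else is named, with each barrier counted from the minimum at the reactant end of the path. For the climb to the saddle point, on the geometries optimised at B3LYP-D3(BJ)/def2-SVP, the saddle point's and those of the minima on both sides, the barrier in electronic energy above the minimum at the reactant end of the path in the gas phase comes to 84.0 kcal/mol at B3LYP-D3(BJ)/def2-SVP, 85.0 kcal/mol at B3LYP/def2-SVP and 92.1 kcal/mol at ωB97M-V/def2-TZVP.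

B: Now the ends of the path. What separates the reactant minimum from the three fragments?

A: For the two ends the calculation finds a reaction energy in electronic energy between the minima at the two ends of the path at B3LYP-D3(BJ)/def2-SVP in the gas phase that comes to 45.7 kcal/mol. Next in the row comes a reaction energy in electronic energy between the minima at the two ends of the path at B3LYP/def2-SVP//B3LYP-D3(BJ)/def2-SVP in the gas phase that comes to 44.7 kcal/mol. The third entry is a reaction energy in electronic energy between the minima at the two ends of the path at ωB97M-V/def2-TZVP//B3LYP-D3(BJ)/def2-SVP in the gas phase that comes to 47.1 kcal/mol.

B: Back to the barrier, then. What is the shift against the geometry's own level at the third one?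

A: For this one saddle point, going from B3LYP-D3(BJ)/def2-SVP to ωB97M-V/def2-TZVP//B3LYP-D3(BJ)/def2-SVP, in electronic energy in the gas phase, raises the barrier, counted from the minimum at the reactant end of the path, by 8.1 kcal/mol.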